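`Fc1ccc([N:1]=[N+:2]=[N-:3])cc1.C/[CH:4]=[CH:6]\[N+](=O)[O-]`

Five atoms make up the ring in which the bonds change: N1, N2 and N3 of the azide, C4 and C6 of the alkene. The step is drawn as `Fc1ccc([N:1]=[N+:2]=[N-:3])cc1.C/[CH:4]=[CH:6]\[N+](=O)[O-]>>C[C@@H:4]1[N:3]=[N:2][N:1](c2ccc(F)cc2)[C@@H:6]1[N+](=O)[O-]`. The step drawn here, read from left to right, is a 1,3-dipolar cycloaddition of an azide to an alkene. On the left, N1 is bonded to the aromatic ring that carries the fluorine para to it, and N1, N2 and N3 form a chain in which N2 bears a formal positive charge and N3 a formal negative one. In the alkene, C4 carries the methyl group and C6 the nitro group, and each of the two carbons keeps its one hydrogen on both sides of the arrow. Two bonds form: N1-C6 and N3-C4. N1-N2 drops to a single bond, and C6-C4 drops to a single bond too. On the right, N2 and N3 are joined by a double bond, N1 bears the aromatic ring, and the formal charges of the chain are gone; the nitro group stays on C6 and the methyl group on C4. Each end of the chain thus meets one end of the alkene: N1 goes to the carbon with the nitro group, N3 to the carbon with the methyl group.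

The open matters are the height of the climb, the place of the transition state and the order of the two new bonds. By bond order is meant the Wiberg bond order in the IAO basis. The level is B3LYP-D3(BJ)/def2-SVP in the gas phase, the energies are given in electronic energy and a barrier is counted from the complex of the two partners, unless something else is named. Where on the path does the transition state lie? The transition state lies at 43% of the stretch of the path in which the bonds change. The climb to that saddle point comes to a barrier of 19.4 kcal/mol at B3LYP-D3(BJ)/def2-SVP in the gas phase, in electronic energy, above the complex of the two partners. Beside it stands a barrier of 23.4 kcal/mol at ωB97M-V/def2-TZVP//B3LYP-D3(BJ)/def2-SVP in the gas phase, in electronic energy, above the complex of the two partners. How far have the bond changes come there? Judged by how far the bond changes have come at the transition state, 38% on average (under 40% early, over 60% late), the transition state is early; the per cent of the stretch says where it lies on the way, which is another measure. The distances to read at that point are those of N1-C6 and N3-C4: once 43% of the stretch of the path in which the bonds change lies behind, the electronic energy at B3LYP-D3(BJ)/def2-SVP in the gas phase has come to 19.4 kcal/mol above the complex of the two partners; N1-C6 measures 2.17 Å (bond order 0.31), N3-C4 measures 1.98 Å (0.45). Of N1-C6 and N3-C4, which has come further? At the transition state, N1-C6 is less advanced than N3-C4. Do the two bonds change together or one after the other? Along the path N1-C6 lags behind N3-C4. N3-C4 is half changed at 46% of the stretch of the path in which the bonds change, and N1-C6 is half changed at 62% of that stretch. The path runs in one stage. The same two bonds are then read once more: for N1-C6 and N3-C4, once 96% of the stretch of the path in which the bonds change lies behind, the electronic energy at B3LYP-D3(BJ)/def2-SVP in the gas phase has come to 7.9 kcal/mol below the complex of the two partners; N1-C6 measures 1.56 Å (bond order 0.90), N3-C4 measures 1.50 Å (0.96). The point at 96% of that stretch is not the path's end: its energy stands 13.9 kcal/mol above the minimum at the product end of the path. The step as a whole carries a -21.8 kcal/mol reaction energy at B3LYP-D3(BJ)/def2-SVP in the gas phase, in electronic energy, between the minima at the two ends of the path.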